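`C=CC[N:1]=[N+:2]=[N-:4].FC(F)(F)OC[C:3]#[CH:7]>>C=CC[n:1]1[n:2][n:4][cH:7][c:3]1COC(F)(F)F`

`C=CC[N:1]=[N+:2]=[N-:4].FC[C:3]#[CH:7]>>C=CC[n:1]1[n:2][n:4][cH:7][c:3]1CF`

As drawn, from left to right, either reaction is a 1,3-dipolar cycloaddition of an azide to an alkyne.

One group differs between the two drawings: the alkyne of the trifluoromethoxy member has a trifluoromethoxy group on its methylene carbon, bonded through oxygen, and the alkyne of the fluoro member has a single fluorine atom on that same carbon. Everything else is shared. The azide in both is allyl azide: the allyl chain ends on N1, N1 is bonded to the central N2, and N2 to the terminal N4, with formal charges on N2 (plus) and N4 (minus). The alkyne has a terminal carbon, C7, bearing one hydrogen, and an internal carbon, C3, bearing the methylene. Note for later: two bonds form in both members, N1-C3 and N4-C7, and none is drawn as breaking. N2-N4 and C3-C7, the triple bond of the alkyne, both stay on as ring bonds. The methylene carbon is next to C3, and the changed group hangs on that methylene, so it sits one atom further off and on no atom that gets a new bond. Each product is a triazole, a ring of five atoms: N1, N2, N4, C7, C3. The allyl chain stays on N1 with its alkene untouched, and the methylene with its group stays on C3.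

Both media are asked on one set of geometries, optimised in the gas phase; the kind of energy and the level stay the same throughout: electronic energy, at B3LYP-D3(BJ)/def2-SVP; at 1.0 kcal/mol or less a gap counts as too close to call; either member's barrier starts from the separated molecules.

For the trifluoromethoxy member the barrier in the gas phase is 9.2 kcal/mol, for the fluoro member it is 11.1 kcal/mol; between the two lies a gap of 1.9 kcal/mol, the trifluoromethoxy member being the lower.

In a conductor-like polarizable continuum model of toluene one finds a barrier of 10.7 kcal/mol for the trifluoromethoxy member and of 12.2 kcal/mol for the fluoro member: the two lie 1.5 kcal/mol apart, and the trifluoromethoxy member has the lower barrier.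

Between the gas phase and the conductor-like model of toluene the two barriers move by +1.5 kcal/mol (the trifluoromethoxy member) and +1.1 kcal/mol (the fluoro member); with its sign, as the fluoro member's barrier less the trifluoromethoxy member's, the gap reads +1.9 kcal/mol and then +1.5 kcal/mol: a move of 0.4 kcal/mol.

Taking the counted pairs of the class together, 420 pairs of 327 reactions, a gap moves by 0.2 kcal/mol in the median where a barrier moves by 1.2 kcal/mol (sizes alone), and by 0.5 kcal/mol or less in eight pairs of ten; the order that is called in the gas phase, in 226 pairs, stands in the conductor-like model of toluene in 201, is turned round in none and is too close to call in 25; the count holds this pair too.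

For a further pair of this class, the estimate of the gap in the conductor-like model of toluene is the gap in the gas phase, to within 0.5 kcal/mol in eight cases of ten; against a gap's 0.2 kcal/mol, a barrier's own median move is 1.2 kcal/mol: twice as much or more; none of these numbers says how accurate the continuum model is.

This pair's own move of the gap, 0.4 kcal/mol, lies within the 0.5 kcal/mol of eight in ten; and the order stands: the lower barrier is the trifluoromethoxy member's in the gas phase and in the conductor-like model of toluene.

How often such an estimate holds was counted on some computed cases of the class; for further cases it may hold less often.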